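`C[C:5]1=[C:9](c2ccc(Br)cc2)[CH2:3][N:4]=[N:7][CH2:1]1>>C[C:5]([C:9](c1ccc(Br)cc1)=[CH2:3])=[CH2:1].[N:4]#[N:7]`

`C[C:5]1=[C:9](F)[CH2:3][N:4]=[N:7][CH2:1]1>>C[C:5]([C:9](F)=[CH2:3])=[CH2:1].[N:4]#[N:7]`

The two reactions drawn here belong to one class: read from left to right, each is a retro-Diels-Alder loss of dinitrogen from a 3,6-dihydropyridazine to a diene.

Same in both, the 4-bromophenyl member and the fluoro member alike: the reactant is a six-membered ring of four carbons and two adjacent nitrogens. Going round, the ring atoms are C1, C5, C9, C3, N4 and N7, and N7 closes back onto C1. C9-C5 and N7-N4 are the drawn double bonds. C1 and C3 are the methylene carbons, each bonded to one nitrogen, and a methyl group sits on C5.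

Two bonds break, C3-N4 and C1-N7, and nothing new forms between atoms that started apart. The rest reorganises in the same step: C3-C9 rises to a double bond, C5-C1 rises to a double bond, C9-C5 drops to a single bond, and N7-N4 goes from double to triple.

The one thing changed is the group on C9. The 4-bromophenyl member has a phenyl ring bonded there through carbon, with bromine at its para position; the fluoro member has fluorine bonded straight to C9. C9 keeps both ring neighbours while both its ring bonds change order, and it is bonded directly to C3, one end of a breaking bond.

Products: dinitrogen from N4 and N7, plus an open-chain diene with methylene ends C3 and C1.

The geometries come from the gas phase for both media; a gap is called only where it is larger than 1.0 kcal/mol; for either member a barrier is the height above the reactant at its lowest located minimum; all barriers here are electronic energies from one level, B3LYP-D3(BJ)/def2-SVP. In the gas phase the calculation gives 11.7 kcal/mol for the 4-bromophenyl member and 10.7 kcal/mol for the fluoro member, a gap of 1.0 kcal/mol: too close to call. The 4-bromophenyl member's barrier stands at 13.9 kcal/mol and the fluoro member's at 12.5 kcal/mol in a conductor-like polarizable continuum model of acetonitrile; the fluoro member's is the lower by 1.4 kcal/mol. The 4-bromophenyl member's barrier moves by +2.2 kcal/mol from the gas phase to the conductor-like model of acetonitrile, the fluoro member's by +1.8 kcal/mol: the gap (the fluoro member's barrier less the 4-bromophenyl member's) goes from -1.0 kcal/mol to -1.4 kcal/mol and so moves by 0.4 kcal/mol. Taking the counted pairs of the class together, 315 pairs of 253 reactions, the median size of a barrier's move is 1.9 kcal/mol, that of a gap's move 0.4 kcal/mol; 0.8 kcal/mol or less holds for eight of ten gaps; 144 of the pairs have a gap that is called in the gas phase: in the conductor-like model of acetonitrile the order is kept in 124 of these, turned round in 1 and too close to call in 19; this pair is among those counted. For a further pair of this class, carry the gap over from the gas phase to the conductor-like model of acetonitrile unchanged and allow 0.8 kcal/mol, which covers eight cases of ten; a barrier by itself moves by 1.9 kcal/mol in the median, at least twice as far as a gap (0.4 kcal/mol); how true the continuum model is lies outside these numbers. Worked on this pair: a move of 0.4 kcal/mol, within the 0.8 kcal/mol that eight of ten keep; too close to call in the gas phase, the pair's order is called in the conductor-like model of acetonitrile: the fluoro member has the lower barrier.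

How often such an estimate holds was counted on some computed cases of the class; for further cases it may hold less often.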